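`Fc1c(F)c(F)c(/[CH:9]=[S+:3]/[O-:7])c(F)c1F.C[C:4]#[C:1]Br`

Notes to self, so I can rebuild this case from the drawing alone. C9 carries a pentafluorophenyl ring and one hydrogen, and it is double-bonded to S3. S3 carries O7, and the pair is drawn with formal charges: plus on S3, minus on O7. Across the C9-S3 double bond, the pentafluorophenyl ring stands trans to O7, and the hydrogen on C9 stands cis to O7. That molecule is `Fc1c(F)c(F)c(/[CH:9]=[S+:3]/[O-:7])c(F)c1F`.

The other molecule is bromopropyne, `C[C:4]#[C:1]Br`. C1 and C4 are the two carbons of its triple bond. C1 carries the bromine and C4 carries the methyl group, and neither of these carbons has a hydrogen.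

The whole reaction as drawn is `Fc1c(F)c(F)c(/[CH:9]=[S+:3]/[O-:7])c(F)c1F.C[C:4]#[C:1]Br>>C[C:4]1=[C:1](Br)[C@H:9](c2c(F)c(F)c(F)c(F)c2F)[S:3][O:7]1`. Two bonds form: C9-C1 and O7-C4. The three atoms C9, S3 and O7 thus close across the two carbons of the triple bond. C9-S3 drops to a single bond, and C1-C4 drops to a double bond.

The product is `C[C:4]1=[C:1](Br)[C@H:9](c2c(F)c(F)c(F)c(F)c2F)[S:3][O:7]1`. It contains a five-membered ring with sulfur and oxygen bonded to each other. Going round that ring: O7, S3, C9, C1, C4, and back to O7. The hydrogen and the pentafluorophenyl ring both stay on C9, which is now a stereocentre, drawn as one configuration, with S3 and C1 as its other two neighbours. The bromine stays on C1 and the methyl group stays on C4, so the ring double bond carries one of each. C4 is also bonded to O7, which puts the methyl-bearing carbon next to oxygen and the bromine-bearing carbon next to C9. S3 is bonded to C9 and O7 alone, and the product is drawn with no formal charges.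

As drawn, this reaction is a 1,3-dipolar cycloaddition of a sulfine (a thiocarbonyl oxide) to an alkyne; a card of that class is counted over 39 such reactions that we have computed ourselves, each with a path that joins its two ends; all of them pair a thiocarbonyl S-oxide with an internal alkyne, and vary in the group trans to the oxygen on the thiocarbonyl S-oxide's hydrogen-bearing carbon and in the group on the triple bond across from the methyl group; of this reaction the same holds, and the card was counted without it. A barrier counts from the separated molecules; all energies are electronic, at ωB97M-V/def2-TZVP//B3LYP-D3(BJ)/def2-SVP in the gas phase. On the card the middle eight tenths of the barriers run from 17.9 kcal/mol to 24.1 kcal/mol, around a median of 21.2 kcal/mol: that median is the estimate for this reaction. How far such an estimate carries, the members show: left out in turn and given the median of the others, they are missed by 2.0 kcal/mol on the mean; for 49% of them the estimate lies within two kcal/mol. Computed for this reaction itself, the barrier is 18.9 kcal/mol. This barrier lies inside the span in which eight of ten of the card's barriers lie. The estimate missed by 2.3 kcal/mol, too high; that is about as large as the card's mean error of 2.0 kcal/mol. At the saddle point, for C9-C1 eight of ten of the card's reactions have 2.16 Å to 2.31 Å; their median, the estimate, is 2.28 Å, and the calculation gives 2.27 Å, 0.01 Å from it; for O7-C4 eight of ten of the card's reactions have 2.09 Å to 2.28 Å; their median, the estimate, is 2.20 Å, and the calculation gives 2.15 Å, 0.05 Å from it. Which of the two forming bonds is the longer, the estimate has right: C9-C1. The saddle point is early, judged by how far the bond changes have come.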